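Which way round does `C/[CH:6]=[CH:7]\C=O` add to `[CH2-:9][N+:3]#[C:8]C(C)(C)C`: with its formyl-bearing carbon on the methylene end, or on the carbon that carries the tert-butyl group?

Start with the drawings. One molecule is a three-atom chain. C8 carries the tert-butyl group, N3 stands in the middle with a formal plus charge and a triple bond to C8, and C9 is a methylene end with a formal minus charge. The other molecule is an alkene with two different ends: C6 carries a methyl group and C7 carries the formyl group. Each end of the chain needs a partner on the alkene, and there are two ways to pair them.

One way is `CC(C)(C)[C:8]#[N+:3][CH2-:9].C/[CH:6]=[CH:7]\C=O>>CC(C)(C)[C:8]1=[N:3][CH2:9][C@@H:7](C=O)[C@H:6]1C`. Here C8-C6 and C9-C7 form, and the formyl-bearing carbon lands on the unsubstituted carbon, the methylene carbon. The other way is `CC(C)(C)[C:8]#[N+:3][CH2-:9].C/[CH:6]=[CH:7]\C=O>>CC(C)(C)[C:8]1=[N:3][CH2:9][C@@H:6](C)[C@H:7]1C=O`. Here C8-C7 and C9-C6 form, and the formyl-bearing carbon lands on the substituted carbon, the one with the tert-butyl group. On either path, two bonds form and C6-C7 drops to a single bond.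

The drawn products, `C[C@H]1C(C(C)(C)C)=NC[C@H]1C=O` and `C[C@@H]1CN=C(C(C)(C)C)[C@@H]1C=O`, are both five-membered rings with one nitrogen in the ring. In both, the nitrogen has a double bond to the carbon with the tert-butyl group and a single bond to the methylene carbon, and the formal charges are gone. The methyl-bearing and formyl-bearing carbons are neighbours in both rings. All that differs is which of them sits next to the tert-butyl-bearing carbon.

That leaves three open questions. At each saddle point, do the two new bonds stand at equal distance? Which pairing has the smaller barrier? And what separates the two transition states?

In both transition states the formyl group is s-trans to the reacting C6-C7 double bond, and the distances come next. Take the pairing of C7 with C9 up to its saddle point, where C8-C6 at the transition state of the formyl-bearing carbon at unsubstituted carbon path, 2.30 Å, is shorter than C9-C7, 2.67 Å. The rival pairing puts C7 with C8, and there C9-C6 at the transition state of the formyl-bearing carbon at substituted carbon path, 2.40 Å, is shorter than C8-C7, 2.60 Å.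

With both geometries in hand, the energies can be read. The level is ωB97M-V/def2-TZVP//B3LYP-D3(BJ)/def2-SVP in the gas phase, the energies are given in electronic energy and a barrier is counted from the separated molecules, unless something else is named. Setting the two paths side by side, going from the formyl-bearing carbon at unsubstituted carbon path to the formyl-bearing carbon at substituted carbon path lowers the barrier in electronic energy above the separated molecules at ωB97M-V/def2-TZVP//B3LYP-D3(BJ)/def2-SVP in the gas phase by 1.5 kcal/mol, from 0.0 kcal/mol to -1.5 kcal/mol. On the question of direction, the formyl-bearing carbon at substituted carbon path is favoured over the formyl-bearing carbon at unsubstituted carbon path, of the paths computed.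

Now back to the saddle points, to ask how far each reaction has travelled when it gets there. By bond order is meant the Wiberg bond order in the IAO basis, at B3LYP-D3(BJ)/def2-SVP. How far along is each path at the top? The transition state is early in both paths. And how do the two forming bonds share out the change? The two paths are about the same in the mean share of their change in bond order that the two forming bonds have made and the synchronicity, all at the transition state.

What of the rings once they are closed? For `C[C@H]1C(C(C)(C)C)=NC[C@H]1C=O` the calculation has a reaction energy on the formyl-bearing carbon at unsubstituted carbon path of -73.9 kcal/mol in electronic energy between the separate, relaxed molecules of the two sides at ωB97M-V/def2-TZVP//B3LYP-D3(BJ)/def2-SVP in the gas phase. For `C[C@@H]1CN=C(C(C)(C)C)[C@@H]1C=O` the figure is a reaction energy on the formyl-bearing carbon at substituted carbon path of -74.9 kcal/mol in electronic energy between the separate, relaxed molecules of the two sides at ωB97M-V/def2-TZVP//B3LYP-D3(BJ)/def2-SVP in the gas phase.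

One further comparison remains, at the level that supplied the geometries, and the reader can lay it beside the gap above. The barrier in electronic energy above the separated molecules at B3LYP-D3(BJ)/def2-SVP in the gas phase on the formyl-bearing carbon at unsubstituted carbon path, -1.9 kcal/mol, is higher than that on the formyl-bearing carbon at substituted carbon path, -4.6 kcal/mol.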